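Which bonds have to be broken and made in `C[c:1]1[n:5][n:2][n:7](-c2ccc(F)cc2)[n:3]1>>C[C:1]#[N+:3][N-:7]c1ccc(F)cc1.[N:5]#[N:2]`? C1-N5 and N7-N2 break, and no new pair of atoms is joined on the product side. The step drawn here, read from left to right, is a loss of dinitrogen from a 2-substituted tetrazole to a nitrile imine. What do you start from? You start from a five-membered ring of one carbon and four nitrogens. Read round it: C1, N5, N2, N7, N3, and back to C1. What hangs on that ring? C1 carries a methyl group, and N7 carries a para-fluorophenyl group. Now cut the two bonds, and the ring opens into two molecules. One is dinitrogen, `[N:5]#[N:2]`, built from N5 and N2, and its N2-N5 bond is drawn triple. The other is the open chain `C[C:1]#[N+:3][N-:7]c1ccc(F)cc1`, which runs from the methyl group through C1 to N3 and on to N7, where the para-fluorophenyl group sits. How is C1-N3 drawn in that chain? It is drawn as a triple bond. Where do the formal charges stand? You find a positive charge on N3 and a negative charge on N7, while the reactant as drawn carries none. The energies are electronic, in the gas phase; reaction energies are differences between the separate, relaxed molecules of the two sides; the two levels differ in how the energy is computed, not in the structures: the geometries are those of B3LYP-D3(BJ)/def2-SVP. This step's reaction energy is 18.5 kcal/mol at M06-2X/def2-TZVP and 22.8 kcal/mol at ωB97M-V/def2-TZVP; the shift is +4.3 kcal/mol. Among the 274 steps counted for this class, shifts run from +3.0 kcal/mol to +5.4 kcal/mol in eight cases of ten, with a median of +3.6 kcal/mol; among those counted, this step lies inside that span. For a further step in this class, the class's rule gives that step's reaction energy at ωB97M-V/def2-TZVP as the one at M06-2X/def2-TZVP plus 3.6 kcal/mol, usually to within 1.8 kcal/mol (how far that span reaches from its median); what the margin covers is the shift's spread among the counted steps, not the error of either level. Worked on this step, 18.5 kcal/mol plus 3.6 kcal/mol makes 22.1 kcal/mol, where ωB97M-V/def2-TZVP gives 22.8 kcal/mol; the two values lie 0.7 kcal/mol apart, inside the margin.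

How often such an estimate holds was counted on some computed cases of the class; for further cases it may hold less often.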